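In the alkene `C[C:9](C(F)F)=[CH2:6]`, C9 carries a methyl group and a difluoromethyl group, and C6 is a methylene end. In the peracid `N#Cc1cccc([C:3](=[O:7])[O:10][OH:5])c1`, O5 bears H5 and is joined through O10 to the carbonyl carbon C3, which also holds O7. A cyano group sits meta to C3 on the ring. Drawn in full, the step is `C[C:9](C(F)F)=[CH2:6].N#Cc1cccc([C:3](=[O:7])[O:10][OH:5])c1>>C[C@@:9]1(C(F)F)[CH2:6][O:5]1.N#Cc1cccc([C:3]([OH:7])=[O:10])c1`. As drawn, from left to right, this step is an epoxidation of an alkene by a peracid (the Prilezhaev reaction). From the drawing, C6-O5 and C9-O5 form, which closes a ring on C6 and C9. O5-O10 breaks, O5-H5 breaks and H5-O7 forms. C6-C9 drops to a single bond, C3-O7 drops to a single bond and O10-C3 rises to a double bond.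

The forecaster reasoned that all of these changes would happen through a single transition state, with no intermediate. It thought that the methyl group on C9 would help the alkene attack the electrophilic oxygen, and it judged that the difluoromethyl group on the same carbon would largely cancel that help. The cyano group should make O5 more electrophilic and should lower the barrier. The forecaster concluded that the alkene would push the barrier up and that the peracid would pull it down. The forecaster pictured H5 staying on O5 until O5-O10 was nearly gone. It reasoned that O5-H5 and H5-O7 would change together, with neither leading. The transition state was expected to sit roughly midway between the two ends of the path.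

Throughout, energies are given in electronic energy at B3LYP-D3(BJ)/def2-SVP in the gas phase and a barrier is counted from the complex of the two partners, unless something else is named. Bond orders are Wiberg bond orders in the IAO basis.

On the bonds around O5, at 2% of the stretch of the path in which the bonds change, the electronic energy at B3LYP-D3(BJ)/def2-SVP in the gas phase is 10.9 kcal/mol above the complex of the two partners, with C6-O5 at 2.43 Å (bond order 0.06), C9-O5 at 2.42 Å (0.05), H5-O7 at 1.72 Å (0.11), O5-H5 at 0.99 Å (0.74), O5-O10 at 1.47 Å (0.91).

Where does the transition state lie? 40% of the stretch of the path in which the bonds change lies before the transition state, and the blind forecast that the transition state would be central does not hold: judged by how far the bond changes have come at the transition state, 28% on average (under 40% early, over 60% late), the transition state is early; the per cent of the stretch says where it lies on the way, which is another measure.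

What does the climb to that transition state cost? The calculation assigns it a 28.4 kcal/mol barrier above the complex of the two partners, in electronic energy at ωB97M-V/def2-TZVP//B3LYP-D3(BJ)/def2-SVP in the gas phase. The path's own profile carries a 20.2 kcal/mol barrier above the complex of the two partners, in electronic energy at B3LYP-D3(BJ)/def2-SVP in the gas phase. The blind forecast of 18.0 kcal/mol for the barrier in electronic energy above the complex of the two partners at B3LYP-D3(BJ)/def2-SVP in the gas phase turned out 2.2 kcal/mol too low.

And do the bonds change together or one after the other? Along the path O5-H5 lags behind O5-O10. O5-O10 reaches half of its change at 43% of the stretch of the path in which the bonds change, and O5-H5 reaches half of its change at 81% of that stretch. Turning to H5, the blind forecast that the two bonds would change together along the path holds: along the path H5-O7 and O5-H5 change together. The forecast that the path would run in one stage holds: the path has a single stage.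

The atoms to look at next are O10 and H5: at 73% of the stretch of the path in which the bonds change, the electronic energy at B3LYP-D3(BJ)/def2-SVP in the gas phase is 7.6 kcal/mol above the complex of the two partners, with C6-O5 at 1.74 Å (bond order 0.70), C9-O5 at 1.80 Å (0.60), H5-O7 at 1.44 Å (0.31), O5-H5 at 1.13 Å (0.55), O5-O10 at 2.12 Å (0.15). From the point at 73% of that stretch the energy has 62.0 kcal/mol yet to fall to the minimum at the product end of the path. The step has a reaction energy that comes to -54.4 kcal/mol between the minima at the two ends of the path, in electronic energy at B3LYP-D3(BJ)/def2-SVP in the gas phase.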